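At the reactant end of the path I have two molecules in hand, and every bond is as drawn. The whole step reads `N#CC[N:4]=[N+:2]=[N-:9].C[C:1](C1CCC1)=[CH2:3]>>C[C@:1]1(C2CCC2)[N:9]=[N:2][N:4](CC#N)[CH2:3]1`. On the left stands the azide, `N#CC[N:4]=[N+:2]=[N-:9]`, a chain of three nitrogens. N4 carries the cyanomethyl group, N2 sits in the middle with the formal plus charge, and N9 is the open end with the formal minus charge. Its partner is the alkene `[CH2:3]=[C:1](C)C1CCC1`. C1 carries a methyl group and a cyclobutyl ring of four carbons, and C3 is a methylene end.

Now compare the right-hand side. Two new bonds appear: N4-C3 forms, and N9-C1 forms. Walk around the new ring and you go from C1 to N9, on to N2, on to N4, on to C3 and back to C1, so the ring has five atoms. The C3-C1 double bond drops to a single bond, and N4-N2 drops to a single bond as well. N4 ends up with three single bonds, to N2, to C3 and to the cyanomethyl group. C1 ends up with four, and the product carries no formal charges. The cyano group and the cyclobutyl ring play no part in the drawn change.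

The step drawn here, read from left to right, is a 1,3-dipolar cycloaddition of an azide to an alkene.

For the numbers along the way, unless the sentence names something else, read every energy as electronic energy at B3LYP-D3(BJ)/def2-SVP in the gas phase and every barrier as measured from the complex of the two partners. Likewise, by bond order is meant the Wiberg bond order in the IAO basis, by charge the IAO charge.

The atoms to watch on the climb are N4 and C3, and N9 and C1. 25% into the stretch of the path in which the bonds change, the electronic energy at B3LYP-D3(BJ)/def2-SVP in the gas phase stands at 18.3 kcal/mol above the complex of the two partners; N4-C3 is 2.33 Å long (bond order 0.17), N9-C1 is 2.34 Å long (0.17).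

How high is the pass between the two ends of the path? The calculation gives a 20.0 kcal/mol barrier at B3LYP-D3(BJ)/def2-SVP in the gas phase, in electronic energy, above the complex of the two partners. Beside it stands a 24.1 kcal/mol barrier at ωB97M-V/def2-TZVP//B3LYP-D3(BJ)/def2-SVP in the gas phase, in electronic energy, above the complex of the two partners.

Where does the transition state lie? The transition state is reached at 40% of the stretch of the path in which the bonds change.

How much of the bond change has happened at that point? At the transition state the two forming bonds stand, on average, at 33% of their change in bond order; under 40% counts as early and over 60% as late, so it is early; the per cent of the stretch measures something else, the place on the way.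

Along this route, the path has a single stage.

Then look again at the pairs N4 and C3, and N9 and C1, on the far side of the pass. 96% into the stretch of the path in which the bonds change, the electronic energy at B3LYP-D3(BJ)/def2-SVP in the gas phase stands at 13.4 kcal/mol below the complex of the two partners; N4-C3 is 1.59 Å long (bond order 0.91), N9-C1 is 1.63 Å long (0.88).

At 96% of that stretch the path is not yet at its end: the energy there lies 11.5 kcal/mol above the minimum at the product end of the path. In the calculation the step has a -24.9 kcal/mol reaction energy at B3LYP-D3(BJ)/def2-SVP in the gas phase, in electronic energy, between the minima at the two ends of the path.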